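Two molecules stand on the left of this step and one ring on the right: `C/[CH:8]=[CH:1]/[CH:6]=[CH:7]/C.Fc1cc(F)cc([CH:3]=[O:5])c1>>C[C@H:8]1[CH:1]=[CH:6][C@@H:7](C)[O:5][C@H:3]1c1cc(F)cc(F)c1`. At first sight the forecaster pictured a concerted event in which the diene termini C8 and C7 would bond simultaneously to the carbonyl atoms C3 and O5.

The step drawn here, read from left to right, is a hetero-Diels-Alder reaction of a diene with a heterodienophile.

Partner A is `C/[CH:8]=[CH:1]/[CH:6]=[CH:7]/C`, which bears C1, C6, C7 and C8, and partner B is `[O:5]=[CH:3]c1cc(F)cc(F)c1`, which bears C3 and O5. Each of C8 and C7 carries a methyl group in the drawing, and C3 carries the difluorophenyl ring. The ring of the product is closed by six atoms: C8, C1, C6, C7, O5 and C3. Read from the drawing, C8-C3 and C7-O5 are the new bonds, C1-C6 rises to a double bond, C8-C1 drops to a single bond, C6-C7 drops to a single bond and C3-O5 drops to a single bond.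

The forecaster reasoned that the two new bonds were chemically very different. It reasoned that C3 would be the electrophilic end of the aldehyde and that C8 would be a nucleophilic terminus. The forecaster expected the difluorophenyl ring to lower the acceptor orbital of the carbonyl. It argued that this would help the carbon-carbon bond and sharpen the difference between the two bonds. The forecaster expected a substantially developed C8-C3 at the transition state, and it expected C7-O5 to be distinctly longer. The oxygen lone pair should only be beginning to engage the far terminus. The forecaster judged the aldehyde carbonyl to be only a moderate dienophile. It thought an uncatalysed reaction of a simple aldehyde with an ordinary diene would be demanding, and it based its barrier on that judgement. The forecaster concluded that the transition state would be central, averaging over both bonds and the partial loss of conjugation in the diene.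

Geometry comes first in the calculation. The optimised saddle point has a single imaginary frequency of 495i cm-1, and its reacting atoms form a ring of six atoms in an endo arrangement. Along the new carbon-carbon bond, the structure has C8-C3 at 2.08 Å at the transition state, and the path ends with C8-C3 at 1.56 Å at the product end of the path. The blind forecast of 2.15 Å for C8-C3 at the transition state came out 0.07 Å too long, which counts as a hit.

The carbon-oxygen bond is the second distance to examine. Here the saddle point has C7-O5 at 1.95 Å, and the path ends with C7-O5 at 1.43 Å at the product end of the path. The blind forecast of 2.45 Å for C7-O5 at the transition state came out 0.50 Å too long.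

Energies come next, and unless something else is named, barriers are counted from the separated molecules and given in electronic energy, in the gas phase, at PBE0-D3(BJ)/def2-TZVP//B3LYP-D3(BJ)/def2-SVP. The balance of the whole step is a reaction energy that comes to -26.0 kcal/mol between the separate, relaxed molecules of the two sides, in electronic energy at PBE0-D3(BJ)/def2-TZVP//B3LYP-D3(BJ)/def2-SVP in the gas phase. Reshaping the two partners for the saddle point costs energy, and the electronic distortion energy of partner B at B3LYP-D3(BJ)/def2-SVP in the gas phase, 13.6 kcal/mol, is smaller than that of partner A, 29.7 kcal/mol. Set against that cost is an electronic interaction energy of -27.3 kcal/mol between the two distorted partners at the transition state at B3LYP-D3(BJ)/def2-SVP in the gas phase. The 29.7 kcal/mol of electronic energy to distort partner A, the 13.6 kcal/mol of electronic energy to distort partner B and the electronic interaction energy of -27.3 kcal/mol between them add up to the barrier of 16.0 kcal/mol in electronic energy above the separated molecules at B3LYP-D3(BJ)/def2-SVP in the gas phase.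

Continuum surroundings offer a further comparison. At B3LYP-D3(BJ)/def2-SVP, in electronic energy, the SMD (solvation model based on density) continuum model of acetonitrile in place of the gas phase raises the barrier, counted from the separated molecules, by 1.6 kcal/mol. For the other solvent and the other continuum treatment, at B3LYP-D3(BJ)/def2-SVP, in electronic energy, a conductor-like polarizable continuum model of toluene in place of the gas phase moves the barrier, counted from the separated molecules, by 0.6 kcal/mol: the two values count as about the same.

Now the height of the barrier across the methods. Level after level on the same structures (the saddle point and the minima on both sides, from B3LYP-D3(BJ)/def2-SVP), the barrier in electronic energy above the separated molecules in the gas phase reads 16.0 kcal/mol at B3LYP-D3(BJ)/def2-SVP, 18.5 kcal/mol at M06-2X/6-311+G(d,p), 17.7 kcal/mol at M06-2X/6-31G(d), 20.6 kcal/mol at M06-2X/def2-TZVP and 16.7 kcal/mol at PBE0-D3(BJ)/def2-TZVP. The blind forecast of 25.0 kcal/mol for the barrier in electronic energy above the separated molecules at PBE0-D3(BJ)/def2-TZVP//B3LYP-D3(BJ)/def2-SVP in the gas phase came out 8.3 kcal/mol too high.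

The remaining question is how far the bonding has moved at the saddle point, and bond orders are Wiberg bond orders in the IAO basis and charges are IAO charges, at B3LYP-D3(BJ)/def2-SVP. The two new bonds stand at a bond order of 0.45 for C8-C3 at the transition state and a bond order of 0.40 for C7-O5. Within the diene framework the structure carries a bond order of 1.48 for C1-C6, a bond order of 1.35 for C8-C1 and a bond order of 1.37 for C6-C7. The carbonyl carries a bond order of 1.38 for C3-O5. C8-C3 has covered 47% of the way to its product bond order, and C7-O5 has covered 43% of the way to its product bond order. The two forming bonds have made 45% of their change in bond order on average, alongside a synchronicity of 0.96 at the transition state. The blind forecast that the transition state would be central holds: this is a central transition state.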